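Take nothing here on trust, not even the arrow; begin with the drawing: `CS[C:6](=[S:7])[O:9][c:5]1ccccc1OC(C)=O>>CS[C:6]([S:7][c:5]1ccccc1OC(C)=O)=[O:9]`. On the left, C5 is a carbon of a benzene ring, and the ring carbon next to it carries an acetoxy group. C5 is bonded to O9, O9 is bonded to C6, and C6 carries a methylthio group and a double bond to S7. On the right, C5 is bonded to S7, S7 is bonded to C6, and C6 carries the same methylthio group and a double bond to O9. As drawn, from left to right, this step is a 1,3 shift of an aryl group from oxygen to sulfur in O-aryl thiono compounds.

The molecule holds two sulfur atoms. The labels settle which one moves: the sulfur that reaches C5 is S7, the one doubly bonded to C6 on the left, and the methylthio sulfur stays where it is. The drawing commits to this much: C5-S7 forms, C5-O9 breaks, C6-S7 drops to a single bond, and O9-C6 rises to a double bond. The ring, the acetoxy group and the methylthio group stand alike on both sides. The drawing gives no heights and no distances, and those have to come from the calculation.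

Two conventions come with its numbers. For the energies, unless the sentence names something else, read every energy as electronic energy at B3LYP-D3(BJ)/def2-SVP in the gas phase and every barrier as measured from the minimum at the reactant end of the path. For the bonds, by bond order is meant the Wiberg bond order in the IAO basis, by charge the IAO charge.

How far apart are C5 and S7 at the near end of the stretch, and what does C5-O9 measure there? 2% of the way along the stretch of the path in which the bonds change, the electronic energy at B3LYP-D3(BJ)/def2-SVP in the gas phase lies 18.0 kcal/mol above the minimum at the reactant end of the path; C5-S7 measures 2.61 Å (bond order 0.06), C5-O9 measures 1.45 Å (0.90).

Where does the transition state lie? The transition state comes at 49% of the stretch of the path in which the bonds change.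

What do C5-S7 and C5-O9 measure at that place? 49% of the way along the stretch of the path in which the bonds change, the electronic energy at B3LYP-D3(BJ)/def2-SVP in the gas phase lies 42.7 kcal/mol above the minimum at the reactant end of the path; C5-S7 measures 2.30 Å (bond order 0.53), C5-O9 measures 1.86 Å (0.43).

How high is that barrier, and does it survive a second level? The climb comes out as a barrier of 42.7 kcal/mol in electronic energy above the minimum at the reactant end of the path at B3LYP-D3(BJ)/def2-SVP in the gas phase. Beside it stands a barrier of 43.4 kcal/mol in electronic energy above the minimum at the reactant end of the path at ωB97M-V/def2-TZVP//B3LYP-D3(BJ)/def2-SVP in the gas phase.

How far have C5-S7 and C5-O9 changed in bond order at the transition state? The two forming and breaking bonds have made 54% of their change in bond order at the transition state, on average: by that measure (under 40% early, over 60% late) it is central; where it lies on the way, in per cent of the stretch, is another measure. The path has a single stage.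

Further along, what remains of C5-O9, and what does C5-S7 measure? 96% of the way along the stretch of the path in which the bonds change, the electronic energy at B3LYP-D3(BJ)/def2-SVP in the gas phase lies 16.9 kcal/mol above the minimum at the reactant end of the path; C5-S7 measures 1.99 Å (bond order 0.94), C5-O9 measures 2.26 Å (0.04). At 96% of that stretch the path is not yet at its end: the energy there lies 29.6 kcal/mol above the minimum at the product end of the path. The calculation finds a -12.7 kcal/mol reaction energy in electronic energy between the minima at the two ends of the path at B3LYP-D3(BJ)/def2-SVP in the gas phase.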